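On seeing the two structures, the forecaster thought of a double hydrogen shift inside one molecule, with nothing released. Let us put them on the board: the reactant is `C[C:4](OC(=O)[NH:3][CH3:8])=[O:1]` and the product is `C[CH:4](OC(=O)[N:3]=[CH2:8])[OH:1]`. We read off what has to happen. H3 sits on N3 and ends on the acetyl carbon C4. H8 sits on the methyl carbon C8 and ends on the acetyl oxygen O1. In bonds, C4-H3 forms and O1-H8 forms, while N3-H3 breaks and C8-H8 breaks. C8-N3 rises to a double bond, and C4-O1 drops to a single bond. The reacting atoms form a ring of six atoms at the saddle point.

Now the reasoning from the structures alone. The forecaster reasoned that moving H3 onto a carbonyl carbon would be a hydride-like motion. It reasoned that N3 should be a poor source for such a hydrogen, since its lone pair was thought to be shared with the carbamate carbonyl. The forecaster judged that pulling H8 off a plain methyl carbon onto a weakly basic oxygen would also be costly. It reasoned that the two transfers would have to happen in one cyclic arrangement with no acid or base to help, so the climb should be very demanding. The forecaster argued that the product should lie above the reactant in energy, and that the transition state should therefore look like the product. The forecaster concluded that both breaking bonds should be clearly stretched there, and it expected the two of them to be lengthened to about the same degree.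

We turn to the optimised structures and take the geometry one bond at a time. We start on the nitrogen side. The reactant minimum has an N3-H3 distance of 1.02 Å at the reactant end of the path, and the saddle point has an N3-H3 distance of 1.19 Å at the transition state. For that bond, the forecast of 1.38 Å for N3-H3 was 0.19 Å too long. Its partner, where H3 is heading, shows a C4-H3 distance of 1.42 Å, to be set beside a C4-H3 distance of 1.11 Å at the product end of the path.

Next we walk over to the methyl side of the ring. Here we find a C8-H8 distance of 1.10 Å at the reactant end of the path, and at the top of the path a C8-H8 distance of 1.54 Å at the transition state. The forecast of 1.40 Å for C8-H8 was 0.14 Å too short, which counts as a hit. The oxygen that receives H8 stands at an O1-H8 distance of 1.13 Å, against an O1-H8 distance of 0.98 Å at the product end of the path.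

Distances are one way to ask how far each transfer has come; bond orders are another. A word on terms: by bond order is meant the Wiberg bond order in the IAO basis, by charge the IAO charge, at B3LYP-D3(BJ)/def2-SVP. On the methyl side, C8-H8 has covered 68% of the way to its product bond order at the transition state, and O1-H8 has covered 72% of the way to its product bond order. On the nitrogen side, N3-H3 has covered 31% of the way to its product bond order, and C4-H3 has covered 36% of the way to its product bond order. Comparing across the ring, C8-H8 is further along than N3-H3 at the transition state, and at the transition state, C4-H3 is less advanced than O1-H8. The two breaking bonds are stretched less evenly than the forecaster expected, with C8-H8 lengthened more than N3-H3. The two bonds that only change their order show up as C8-N3 with a bond order of 1.33 at the transition state and C4-O1 with a bond order of 1.28. For the ring as a whole we write down a synchronicity of 0.77 at the transition state, and the path has a single stage. The motion over the top carries a single imaginary frequency of 1656i cm-1. Where along the path does the saddle point sit? We have the figure: on average the four forming and breaking bonds stand at 52% of their change in bond order at the transition state. On the look of the transition state, the blind forecast that the transition state would be late does not hold: the transition state is central.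

That leaves the energies, and we fix the convention before writing any on the board: what follows is electronic energy at ωB97M-V/def2-TZVP on geometries from B3LYP-D3(BJ)/def2-SVP in the gas phase wherever nothing else is named, with each barrier counted from the minimum at the reactant end of the path. From one minimum to the other the calculation finds a 29.7 kcal/mol reaction energy in electronic energy between the minima at the two ends of the path at ωB97M-V/def2-TZVP//B3LYP-D3(BJ)/def2-SVP in the gas phase. How high is the pass between them? For the climb we get a barrier in electronic energy above the minimum at the reactant end of the path at ωB97M-V/def2-TZVP//B3LYP-D3(BJ)/def2-SVP in the gas phase that comes to 90.4 kcal/mol. Against this number, the blind forecast of 82.0 kcal/mol for the barrier in electronic energy above the minimum at the reactant end of the path at ωB97M-V/def2-TZVP//B3LYP-D3(BJ)/def2-SVP in the gas phase was 8.4 kcal/mol too low.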